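Which groups sit on and next to the reacting atoms in `Nc1cnc[n:6][cH:2]1>>Nc1cnc[nH+:6][c-:2]1`? C2 is a ring carbon that bears H2, and one of its two ring neighbours carries the amino group. N6, its other ring neighbour, is a ring nitrogen that bears no hydrogen.

Sorted by what happens to the bonds, this step stands with steps that start from one molecule, from two public data sets, recomputed alike, in which likewise a hydrogen-nitrogen bond forms and a carbon-hydrogen bond breaks. In the steps of one class the same bonds change and the same ones share an atom; the members have at most 9 non-hydrogen atoms.

What is the starting molecule? `Nc1cnc[n:6][cH:2]1` is an aminopyrimidine. Its ring has six atoms, two of them nitrogen: N6 and a second nitrogen, with one ring carbon between them. The amino group is the one substituent on the ring, and each of the other three ring carbons bears one hydrogen.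

Which bonds change, and between which atoms? H2 passes from C2 to N6, the two atoms being directly bonded in the ring. C2-H2 breaks and N6-H2 forms in the same step.

What is new in `Nc1[c-:2][nH+:6]cnc1`? N6 now bears the former H2 and a formal positive charge, while C2 bears no hydrogen and a formal negative charge. The reactant as drawn has no formal charges.

On geometries from B3LYP-D3(BJ)/def2-SVP throughout: electronic energies in the gas phase, with barriers from the minimum at the reactant end of the path.

This step's barrier reads 84.4 kcal/mol at B3LYP/def2-SVP and 84.7 kcal/mol at B3LYP-D3(BJ)/def2-SVP, a move by +0.3 kcal/mol. The 223 steps of its class computed alike show -0.2 kcal/mol in the median for that change, eight of ten between -0.6 kcal/mol and +0.2 kcal/mol: this step lies over the upper end of that span. A small median move, -0.2 kcal/mol: the allowance is what to mind; take the barrier at B3LYP/def2-SVP of a next step computed alike and add the median of its class; the barrier at B3LYP-D3(BJ)/def2-SVP should lie within 0.4 kcal/mol of that: eight of ten or more of the counted steps lay inside. Taken as it is, this step's barrier at B3LYP/def2-SVP misses the one at B3LYP-D3(BJ)/def2-SVP by 0.3 kcal/mol; with the median added it reads 84.2 kcal/mol and misses by 0.5 kcal/mol: outside the allowance; for this one step adding the median widens the miss. This step belongs to the 223 steps counted.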